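`C[C:2]1=[CH:5][CH2:10][C:6](c2ccccc2F)=[CH:9][CH2:4]1`

Two substituents sit on the ring of this molecule: a methyl group on C2 and a phenyl ring bearing fluorine on C6. The hydrogens that leave, H10 and H4, stand on two methylene carbons. C10 has C6 and C5 as neighbours, and C4 has C2 and C9. The reaction as drawn is `C[C:2]1=[CH:5][CH2:10][C:6](c2ccccc2F)=[CH:9][CH2:4]1>>C[c:2]1[cH:5][cH:10][c:6](-c2ccccc2F)[cH:9][cH:4]1.[H][H]`.

How are the two reacting carbons placed relative to each other? Two atoms lie between them on either path round the ring: C5 and C2 one way, C6 and C9 the other.

Which bonds must go, and which must appear? Two bonds break, H10-C10 and C4-H4, and one forms, H10-H4. Each of the two carbons keeps one hydrogen in the product. The step drawn here, read from left to right, is a loss of dihydrogen from a cyclohexa-1,4-diene to an arene.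

How high is the saddle point of this step? And is that height one single number, or does it move with the method applied to the same structures?

The level is ωB97M-V/def2-TZVP//B3LYP-D3(BJ)/def2-SVP in the gas phase and the energies are given in electronic energy, unless something else is named; a barrier is counted from the minimum at the reactant end of the path. On that footing, the calculation arrives at a 50.1 kcal/mol barrier in electronic energy above the minimum at the reactant end of the path at ωB97M-V/def2-TZVP//B3LYP-D3(BJ)/def2-SVP in the gas phase.

What becomes of that figure when the geometries stay put and only the level changes? The barrier in electronic energy above the minimum at the reactant end of the path in the gas phase, always with the saddle point and the minima on both sides as optimised at B3LYP-D3(BJ)/def2-SVP, comes to 46.1 kcal/mol at B3LYP-D3(BJ)/def2-SVP, 48.8 kcal/mol at B3LYP-D3(BJ)/6-31G(d), 46.6 kcal/mol at B3LYP-D3(BJ)/def2-TZVP and 50.1 kcal/mol at ωB97M-V/def2-TZVP.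

Now take the level of the optimisation as the reference point. With one of the other basis sets, going from B3LYP-D3(BJ)/def2-SVP to B3LYP-D3(BJ)/6-31G(d)//B3LYP-D3(BJ)/def2-SVP, in electronic energy in the gas phase, raises the barrier, counted from the minimum at the reactant end of the path, by 2.7 kcal/mol. With the remaining one, going from B3LYP-D3(BJ)/def2-SVP to B3LYP-D3(BJ)/def2-TZVP//B3LYP-D3(BJ)/def2-SVP, in electronic energy in the gas phase, moves the barrier, counted from the minimum at the reactant end of the path, by 0.5 kcal/mol, which counts as about the same.

One further thing can change around the same saddle point: the surroundings. Does a continuum around the molecule move the barrier? Two solvents enter the calculation, each with two models. For the first solvent, going from the gas phase to a conductor-like polarizable continuum model of acetonitrile at B3LYP-D3(BJ)/def2-SVP, in electronic energy, moves the barrier, counted from the minimum at the reactant end of the path, by 0.4 kcal/mol, which counts as about the same, and going from the gas phase to the SMD (solvation model based on density) continuum model of acetonitrile at B3LYP-D3(BJ)/def2-SVP, in electronic energy, moves the barrier, counted from the minimum at the reactant end of the path, by 0.2 kcal/mol, which counts as about the same. For the second solvent, going from the gas phase to a conductor-like polarizable continuum model of toluene at B3LYP-D3(BJ)/def2-SVP, in electronic energy, moves the barrier, counted from the minimum at the reactant end of the path, by 0.2 kcal/mol, which counts as about the same, and going from the gas phase to the SMD (solvation model based on density) continuum model of toluene at B3LYP-D3(BJ)/def2-SVP, in electronic energy, moves the barrier, counted from the minimum at the reactant end of the path, by 0.0 kcal/mol, which counts as about the same.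

Where does the step lead once the dihydrogen has left the ring?

The path shows a reaction energy in electronic energy between the minima at the two ends of the path at B3LYP-D3(BJ)/def2-SVP in the gas phase that comes to -1.9 kcal/mol. It also shows a reaction energy in electronic energy between the minima at the two ends of the path at ωB97M-V/def2-TZVP//B3LYP-D3(BJ)/def2-SVP in the gas phase that comes to 1.5 kcal/mol.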